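Take the reaction as drawn, and look at the groups beside the reacting atoms: `C[C:4]([CH3:8])=[CH:7][CH-:3][N+:9]#[C:6]C(F)(F)F>>C[C:4](=[CH2:8])/[CH:7]=[CH:3]\[N:9]=[CH:6]\C(F)(F)F`. The step drawn here, read from left to right, is a [1,6] shift of hydrogen from a methyl group, cis to the dipole on the far carbon of the vinyl group, to the nitrile carbon of a C-vinyl nitrile ylide, giving a 2-azatriene. What sits at each end of the shift? C8 is a methyl carbon on C4, and C4 also carries a second methyl group and a double bond to C7. C6 carries a trifluoromethyl group and is joined to N9 by a triple bond. Between these two ends stands C3, with one hydrogen, the formal minus charge and a bond to N9, which has the formal plus charge. What is the molecule on the left, then? It is an open chain with two formal charges of opposite sign on neighbouring atoms. And the molecule on the right? It is a neutral open chain with no formal charges, and C4 bears a methyl group and a methylene end. Which bond is new? H8-C6 forms, and C6 bears that hydrogen beside the trifluoromethyl group. Which bond is gone? H8-C8 breaks. C8-C4 rises to a double bond, C4-C7 drops to a single bond, and C7-C3 rises to a double bond. On the right, N9 has a double bond to C6. The comparison is of electronic energies in the gas phase; the two levels differ in how the energy is computed, not in the structures: the geometries are those of B3LYP-D3(BJ)/def2-SVP; reaction energies are differences between the reactant and the product, each at its lowest located minimum. The reaction energy of this step is -22.6 kcal/mol at B3LYP-D3(BJ)/def2-SVP, -24.8 kcal/mol at ωB97M-V/def2-TZVP, a shift of -2.2 kcal/mol. In this class, with 166 steps counted, the same change of level shifts the reaction energy by -4.0 kcal/mol in the median, by -5.5 kcal/mol to -2.6 kcal/mol in eight of ten; among those counted, this step lies over that span. For a further step of this class, the reaction energy at ωB97M-V/def2-TZVP is estimated as the one at B3LYP-D3(BJ)/def2-SVP less 4.0 kcal/mol, allowing 1.5 kcal/mol, as far as that span reaches from the median; what the margin covers is the shift's spread among the counted steps, not the error of either level. For this step the rule yields -22.6 kcal/mol less 4.0 kcal/mol, that is -26.6 kcal/mol; the calculation at ωB97M-V/def2-TZVP has -24.8 kcal/mol; the two values lie 1.8 kcal/mol apart, outside the margin; if the 4.0 kcal/mol is left out, the gap comes to 2.2 kcal/mol.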